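On seeing `[O:5]=[C:9](C)[O:8][C@:2]12[C@@H:3]3[C@@]4([C@@H](C[C@@]1(C)C(O[C@H]2O[C@@H](C)C3=O)=O)[C@H](C1C(C(OC(C=1)=O)(C)C)=C[C@H]4OC(OC)=O)C)C>>[C@H]1(OC(OC)=O)[C@]2([C@@H](C[C@@]3([C:2]4=[C:3]2C(=O)[C@H](C)O[C@@H]4OC3=O)C)[C@H](C2=CC(OC(C2=C1)(C)C)=O)C)C.[C:9](C)([OH:5])=[O:8]`, the forecaster thought of the acetate on C2 and of H3 on the neighbouring C3. It reasoned that O5 would reach back and take H3 from C3, and that C2-O8 would break as a double bond grew between C2 and C3. It assumed that the acetate and H3 would lie on the same face of the rigid frame.

The reaction is a loss of acetic acid from an acetate.

Three bonds are drawn as changing: O5-H3 forms, and C2-O8 and C3-H3 break. In the product C2 and C3 are joined by a double bond. In the acetic acid O8 is the carbonyl oxygen and O5 carries the former H3.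

How high should the barrier be? The forecaster reasoned that two features would help. It thought that tertiary C2 could carry some positive charge as O8 departed. It expected H3 next to the ketone to be unusually acidic and the electron density developing on C3 to be stabilised. The forecaster argued that the acetal carbon next to C2 and the nearby lactone carbonyl would work against a cation-like C2. It also thought that the ring frame would resist the flattening needed for a tetrasubstituted enone. It expected the departing molecule to contribute little at the transition state because the fragment would remain tethered.

How far should each bond have moved at the saddle point? The forecaster pictured an unsymmetrical structure with carbon-oxygen cleavage well advanced. It reasoned that the acidic H3 would shift the structure slightly towards earlier proton transfer. H3 should be more than half transferred to O5.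

What does the calculation give for the height?

A neural network potential named OrbMol v2 produced the structures and energies. The potential approximates ωB97M-V with def2-TZVPD. Every electronic energy carries a correction from a small network trained on similar steps at the potential's target DFT level.

Counting starts at the path's first minimum, with gas-phase free energy (298 K and 1 atm, low modes treated after Grimme). This step has a barrier of 33.4 kcal/mol. The blind guess of 37.0 kcal/mol for the barrier lay 3.6 kcal/mol too high. Next comes a reaction energy of 7.7 kcal/mol between the two end minima, the products staying together as one complex. A single starting conformer lies behind the barrier.

How far have the bonds changed at the saddle point? The bond orders are Wiberg values, computed with GFN2-xTB. Inside the acetate the saddle point shows a bond order of 1.41 for C9-O5 in the transition structure and a bond order of 1.44 for O8-C9. Between the two carbons of the new double bond stands a bond order of 1.20 for C3-C2.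

What of the bond that H3 gives up? The reactant has C3-H3 measuring 1.09 Å at the path's reactant end. The transition state has a C3-H3 length of 1.51 Å at the saddle and a bond order of 0.26 for C3-H3.

What of the bond that H3 gains? Acetic acid carries O5-H3 measuring 0.98 Å at the product end of the path. The saddle point shows a bond order of 0.54 for O5-H3 at the saddle point and an O5-H3 distance of 1.13 Å at the saddle point. The guess of 1.22 Å for O5-H3 turned out 0.09 Å too long.

What remains is the bond that ties the acetate to the frame. The reactant has C2-O8 of length 1.44 Å at the reactant end. The transition state has a bond order of 0.48 for C2-O8 at the saddle point and a C2-O8 distance of 1.80 Å in the transition state. The forecast of 2.20 Å for C2-O8 lay 0.40 Å too long. A hydrogen bond that is not drawn joins the former H3 to an ester oxygen at the end. The thermal terms come from the uncorrected potential.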